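The forecaster thought of reactivity the moment it saw these two molecules. Here is the drawing for you: `[CH:7]#[N+:2][CH2-:1].Clc1ccccc1C[C:4]#[CH:6]>>Clc1ccccc1C[C:4]1=[CH:6][CH:7]=[N:2][CH2:1]1`. The step drawn here, read from left to right, is a 1,3-dipolar cycloaddition of a nitrile ylide to an alkyne. Partner A is `[CH:7]#[N+:2][CH2-:1]`, which bears C1, N2 and C7, and partner B is `[CH:6]#[C:4]Cc1ccccc1Cl`, which bears C4 and C6.

What can you read off the drawing yourself? Partner A is a chain of three heavy atoms: C7 at one end with its hydrogen, N2 in the middle with a formal plus charge, and the methylene carbon C1 at the other end with a formal minus charge. In partner B, C4 and C6 share a triple bond. C6 carries a hydrogen, and C4 carries a methylene group that leads to a benzene ring with a chlorine on it. Which bonds must form? C1-C4 and C7-C6 form, so a five-membered ring closes, and the chlorobenzyl group ends up on that ring.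

Now follow the forecaster. The forecaster reasoned that a nitrile ylide should be among the most reactive dipoles. It reasoned that the frontier orbitals of partner A should lie high and that the gap to a plain alkyne should be small. It judged that the benzyl group on C4 would be neither strongly donating nor withdrawing. The forecaster concluded that the barrier above the complex of the two partners should stay low.

What about the two forming bonds? The forecaster reasoned that C4 would be the hindered end of the alkyne and that C1-C4 would lag. It expected C1-C4 to be the longer contact at the transition state and C7-C6 to be the shorter one.

And the look of the transition state? The forecaster argued that the step should be strongly exergonic and that the transition state should lie early with so reactive a dipole. It pictured both forming bonds as still long at that point.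

Write those down, and now open the calculation. How high is the climb? Unless something else is named, barriers are counted from the complex of the two partners and given in free energy (harmonic, 1 atm), in the gas phase, at ωB97M-V/def2-TZVP//B3LYP-D3(BJ)/def2-SVP. With the saddle point and the minima on both sides kept as optimised at B3LYP-D3(BJ)/def2-SVP, the barrier in free energy (harmonic, 1 atm) above the complex of the two partners in the gas phase comes to 14.5 kcal/mol at B3LYP-D3(BJ)/def2-SVP, 15.2 kcal/mol at B3LYP-D3(BJ)/def2-TZVP, 16.1 kcal/mol at M06-2X/6-311+G(d,p), 16.3 kcal/mol at ωB97X-D/def2-SVP and 16.3 kcal/mol at ωB97M-V/def2-TZVP. The blind forecast of 18.0 kcal/mol for the barrier in free energy (harmonic, 1 atm) above the complex of the two partners at ωB97M-V/def2-TZVP//B3LYP-D3(BJ)/def2-SVP in the gas phase lies 1.7 kcal/mol over the calculated value and counts as a hit.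

Go next to the saddle point, and start with the new bond at the terminal carbon. There you find C7-C6 measuring 2.41 Å at the transition state, and the path closes with C7-C6 measuring 1.47 Å at the product end of the path. The blind forecast of 2.22 Å for C7-C6 at the transition state is 0.19 Å shorter than the calculated value.

Now the new bond at the substituted carbon. The optimised saddle point has C1-C4 measuring 2.49 Å, and the path closes with C1-C4 measuring 1.51 Å at the product end of the path. The blind forecast of 2.40 Å for C1-C4 at the transition state is 0.09 Å shorter than the calculated value and counts as a hit. Set the two side by side: C1-C4 at the transition state, 2.49 Å, is longer than C7-C6, 2.41 Å.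

Before you read any bond order, note that the bond orders are of Wiberg's kind, in the IAO basis and the charges are IAO charges, at B3LYP-D3(BJ)/def2-SVP. How far have the new contacts come? The saddle point carries a bond order of 0.24 for C7-C6 at the transition state and a bond order of 0.21 for C1-C4. What of the bonds that were there from the start? Here the calculation has a bond order of 2.63 for C6-C4 and a bond order of 1.47 for N2-C1. And the charge between the partners? Partner A has given up 0.09 e of charge at the transition state, and partner B has taken up 0.09 e of charge at the transition state.

What does the whole path look like? The path runs in one stage, and along the path C1-C4 and C7-C6 change together. On average the two forming bonds stand at 20% of their change in bond order at the transition state. The blind forecast that the transition state would be early holds: this is an early transition state.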